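Student: How high is the barrier for closing `CC(=O)C=C=N` to `[H]/N=C1/C=C(C)O1`, and what does the transition state look like?

Tutor: Let me begin with a forecaster who saw only the two structures. The forecaster thought at once of a ring closure in which the acetyl oxygen attacks the central carbon of the cumulene. It reasoned that the attacked carbon should be the electrophilic centre and that the oxygen would be only a middling nucleophile. The forecaster concluded that the electronic push would point the right way but would not be strong. Against this, the forecaster argued that the small ring with its two double bonds should be costly to build and that the open chain would give up its conjugation. The product was therefore expected to lie above the reactant in energy. From that the forecaster inferred that the transition state should look like the ring and not like the chain. The barrier was expected to be raised by the same cost of building the ring. The new bond at the saddle point was expected to be well inside a mere contact yet still longer than the finished single bond.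

Now read the structures yourself. With labels the step is `C[C:7](=[O:6])[CH:4]=[C:1]=N>>[H]/N=[C:1]1\[O:6][C:7](C)=[CH:4]1`. One bond forms, C1-O6, and it closes a ring of four atoms in the product, made of C1, O6, C7 and C4. Along the backbone C7-O6 drops to a single bond, C7-C4 rises to a double bond, and C4-C1 drops to a single bond. At the saddle point the reacting atoms form a ring of four atoms as well.

The geometry comes before any energy. The optimised saddle point has a single imaginary frequency of 409i cm-1, and it shows C1-O6 at 1.89 Å at the transition state. On that distance, the forecast of 1.90 Å for C1-O6 came out 0.01 Å too long, which counts as a hit. For reference, the closed ring has C1-O6 at 1.45 Å at the product end of the path.

Next we ask how far the bonds have come. A word on definitions: bond orders are Wiberg bond orders in the IAO basis and charges are IAO charges, at B3LYP-D3(BJ)/def2-SVP. The calculation finds a bond order of 0.44 for C1-O6 at the transition state, and C1-O6 has covered 47% of the way to its product bond order. The backbone shows a bond order of 1.23 for C4-C1, a bond order of 1.39 for C7-C4 and a bond order of 1.33 for C7-O6. The path has a single stage. Turning to where the saddle point lies along the path, the blind forecast that the transition state would be late does not hold: this is a central transition state.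

Now the energies, with the convention stated once: unless something else is named, an energy here is an electronic energy at ωB97M-V/def2-TZVP on geometries from B3LYP-D3(BJ)/def2-SVP in the gas phase, and a barrier is counted from the minimum at the reactant end of the path. The two ends of the path are separated by a 13.6 kcal/mol reaction energy in electronic energy between the minima at the two ends of the path at ωB97M-V/def2-TZVP//B3LYP-D3(BJ)/def2-SVP in the gas phase. For the climb itself the computed result is a barrier in electronic energy above the minimum at the reactant end of the path at ωB97M-V/def2-TZVP//B3LYP-D3(BJ)/def2-SVP in the gas phase that comes to 24.0 kcal/mol. The blind forecast of 32.0 kcal/mol for the barrier in electronic energy above the minimum at the reactant end of the path at ωB97M-V/def2-TZVP//B3LYP-D3(BJ)/def2-SVP in the gas phase came out 8.0 kcal/mol too high.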